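A ring substituent is the single change between the two molecules: one carries a methoxycarbonyl group, the other a 4-bromophenyl group, and everything else is the same. The methoxycarbonyl member reacts as `COC(=O)c1cccc[c:4]1[O:2][C:3](SC)=[S:1]>>COC(=O)c1cccc[c:4]1[S:1][C:3](SC)=[O:2]`, and the 4-bromophenyl member as `CS[C:3](=[S:1])[O:2][c:4]1ccccc1-c1ccc(Br)cc1>>CS[C:3]([S:1][c:4]1ccccc1-c1ccc(Br)cc1)=[O:2]`.

In the drawings, the ring carbon C4 starts out bonded to O2 and ends up bonded to S1: C4-S1 forms and C4-O2 breaks. At C3, C3-O2 rises to a double bond and C3-S1 drops to a single bond. The varied group stands on the ring carbon next to C4, the atom that gains one bond and loses another. The group itself neither gains nor loses a bond.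

Two questions are open. How high is the barrier in each member, and does the exchange of the group shift it? And at the transition state, how do the two bonds at C4 stand in each member?

The barrier comes next. Here energies are given in electronic energy at ωB97M-V/def2-TZVP//B3LYP-D3(BJ)/def2-SVP in the gas phase and a barrier is counted from the reactant at its lowest located minimum, unless something else is named. From the 4-bromophenyl member to the methoxycarbonyl member the barrier in electronic energy above the reactant at its lowest located minimum at ωB97M-V/def2-TZVP//B3LYP-D3(BJ)/def2-SVP in the gas phase goes down by 2.7 kcal/mol, from 42.5 kcal/mol to 39.8 kcal/mol. For comparison, the barrier in electronic energy above the reactant at its lowest located minimum at B3LYP-D3(BJ)/def2-SVP in the gas phase for the methoxycarbonyl member, 39.6 kcal/mol, is lower than that for the 4-bromophenyl member, 40.8 kcal/mol.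

Now the saddle point of each member. The group stands beside C4, and S1 is the atom arriving at that carbon. The next bond to ask about is C4-S1. How long is it in each member? C4-S1 at the transition state of the 4-bromophenyl member, 2.32 Å, is longer than that bond at the transition state of the methoxycarbonyl member, 2.25 Å.

And the bond that breaks, C4-O2, how long is it there? C4-O2 at the transition state of the methoxycarbonyl member, 1.82 Å, is shorter than that bond at the transition state of the 4-bromophenyl member, 1.88 Å.

Where along the path does the saddle point stand? For the atoms and bonds at this point, by bond order is meant the Wiberg bond order in the IAO basis, by charge the IAO charge, at B3LYP-D3(BJ)/def2-SVP. The transition state is central in both members.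

What charge do the reacting atoms carry there? On the ring carbon, the charge on C4 at the transition state of the 4-bromophenyl member, 0.16 e, and that at the transition state of the methoxycarbonyl member, 0.17 e, are about the same. The sulfur atom comes next: the charge on S1 at the transition state of the methoxycarbonyl member, 0.00 e, is more positive than that at the transition state of the 4-bromophenyl member, -0.04 e. For the oxygen atom, the calculation sets a charge of -0.36 e on O2 at the transition state of the methoxycarbonyl member beside a charge of -0.38 e on O2 at the transition state of the 4-bromophenyl member.

Where does the step end? Both products carry S1 on the ring and a carbon-oxygen double bond at C3. The reaction energy in electronic energy between the reactant and the product, each at its lowest located minimum at ωB97M-V/def2-TZVP//B3LYP-D3(BJ)/def2-SVP in the gas phase for the methoxycarbonyl member, -12.3 kcal/mol, is higher than that for the 4-bromophenyl member, -13.8 kcal/mol.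

And the C4-S1 distance at the transition state, how does it stand to the barrier in this pair?

In this pair the lower barrier in electronic energy above the reactant at its lowest located minimum at ωB97M-V/def2-TZVP//B3LYP-D3(BJ)/def2-SVP in the gas phase goes with the shorter C4-S1 distance at the transition state.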